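`N#C[C:8]#[N+:4][O-:1].O=[N+]([O-])/[CH:5]=[CH:6]/C(F)(F)F`

Let us draw the ring on the board. Five atoms take part: O1, N4 and C8 from one partner, C5 and C6 from the other. The three-atom partner is `N#C[C:8]#[N+:4][O-:1]`, with a cyano group on C8, a positive formal charge on N4 and a negative one on O1. The two-atom partner is `O=[N+]([O-])/[CH:5]=[CH:6]/C(F)(F)F`, an alkene whose C5 carries the nitro group and whose C6 carries the trifluoromethyl group. The product we are heading for is `N#C[C:8]1=[N:4][O:1][C@@H:6](C(F)(F)F)[C@@H:5]1[N+](=O)[O-]`, a ring of five members as drawn.

Now we read the bookkeeping off the drawings. C8-C5 forms and O1-C6 forms, and these two new bonds close the ring. C8-N4 drops to a double bond, and C5-C6 drops to a single bond. The nitro group ends up next to the carbon bearing the cyano group, and the trifluoromethyl group ends up next to the ring oxygen.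

What do we want to know, then? Does the path run through one stage or through several? Where on the path does the transition state lie? How far have the two new bonds come there, one against the other? And how high is the barrier?

We need a yardstick for the bonds: by bond order is meant the Wiberg bond order in the IAO basis. We also need a convention for the energies: the level is B3LYP-D3(BJ)/def2-SVP in the gas phase and the energies are given in electronic energy, unless something else is named; a barrier is counted from the complex of the two partners.

We begin with the shape of the path, and the calculation finds that the path has a single stage. Now we locate the saddle point on it: the transition state lies at 36% of the stretch of the path in which the bonds change. Judged by how far the bond changes have come, the transition state is early. Next we ask about the two ends of the alkene at that saddle point, where C8-C5 and O1-C6 are about equally far along at the transition state.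

Now the height. For the saddle point we obtain a barrier of 15.7 kcal/mol in electronic energy above the complex of the two partners at B3LYP-D3(BJ)/def2-SVP in the gas phase. A second level on the same geometry yields a barrier of 17.9 kcal/mol in electronic energy above the complex of the two partners at ωB97M-V/def2-TZVP//B3LYP-D3(BJ)/def2-SVP in the gas phase.

Let us walk on past the top and watch the two contacts. The things to look at are the distance from C8 to C5, the distance from O1 to C6, and the bond order that each contact carries. Our computed path shows that at 51% of the stretch of the path in which the bonds change the electronic energy at B3LYP-D3(BJ)/def2-SVP in the gas phase is 12.8 kcal/mol above the complex of the two partners, with C8-C5 at 2.03 Å (bond order 0.50), O1-C6 at 2.10 Å (0.41).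

Each new bond also has its own marker on the path. For the carbon-carbon contact, C8-C5 is half changed at 50% of the stretch of the path in which the bonds change. For the oxygen-carbon contact, O1-C6 is half changed at 55% of that stretch.

What remains is the product end. There we look again at the same two distances and the same two bond orders, and at where the energy stands against our zero. Close to the end of the stretch, at 97% of the stretch of the path in which the bonds change the electronic energy at B3LYP-D3(BJ)/def2-SVP in the gas phase is 24.0 kcal/mol below the complex of the two partners, with C8-C5 at 1.56 Å (bond order 0.94), O1-C6 at 1.62 Å (0.83).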